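`C=C(C)C(N)[C:1](O)=[O:8].[H][H]`

Take the ring of four atoms at the saddle point, C1, O8, Ha and Hb, and read its atoms off the reaction as drawn: `C=C(C)C(N)[C:1](O)=[O:8].[H][H]>>C=C(C)C(N)[CH:1](O)[OH:8]`. The steps of one class all share one pattern of changing bonds between the same elements; in this step a carbon-hydrogen bond forms, a hydrogen-oxygen bond forms, a hydrogen-hydrogen bond breaks and a carbon-oxygen double bond becomes a single bond; the members are steps that start from two molecules, taken from a public data set and computed anew. Membership goes by the changing bonds and by which of them share an atom, not by what else the molecules bear; the largest member has 9 non-hydrogen atoms.

What are the two molecules? One is an amino acid: C1 is the carbon of its carboxylic acid group, double-bonded to O8 and single-bonded to a hydroxyl group. The other is a hydrogen molecule, Hb joined to Ha. What else does C1 carry? It has one carbon neighbour, and that neighbour bears an amino group and an alkene carbon, which in turn holds a methyl group and a methylene end.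

Which bonds change? Ha-Hb breaks, and its two hydrogens end up on the two atoms of the carbon-oxygen double bond. C1-Hb forms at the carbon, O8-Ha forms at the oxygen, and C1-O8 drops to a single bond. And the product? It carries Hb on C1 and a new hydroxyl group, O8 with Ha, beside the original hydroxyl group on the same carbon.

The two barriers told here count from the separated molecules; in this class two molecules meet at the saddle point; all at B3LYP-D3(BJ)/def2-SVP in the gas phase, the geometries and harmonic frequencies too. To the electronic barrier is added the change in zero-point energy, the energy that a molecule's vibrations keep even at absolute zero. This step's barrier is 66.9 kcal/mol in electronic energy and 68.6 kcal/mol with zero-point energy: a correction of +1.7 kcal/mol. Counted over 44 of the class's steps, the correction has a median of +1.8 kcal/mol; the middle four fifths reach from +1.1 kcal/mol to +3.0 kcal/mol; the step told here lies inside that range. An estimate for a further step of the class: its electronic barrier and 1.8 kcal/mol on top, give or take 1.2 kcal/mol; at least four counted steps in five bear that out. On this step the rule predicts 68.7 kcal/mol, the calculation finds 68.6 kcal/mol, 0.1 kcal/mol away, inside the margin.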